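`COC(=O)c1ccc(C[CH2:9][C:7](=O)[CH:1]=[N+:6]=[N-:2])cc1`

A ketone carbon, C7, and a diazo carbon, C1, are bonded to each other on the left of this reaction, and you can read that straight off the drawing: `COC(=O)c1ccc(C[CH2:9][C:7](=O)[CH:1]=[N+:6]=[N-:2])cc1>>COC(=O)c1ccc(C[CH2:9][CH:1]=[C:7]=O)cc1.[N:6]#[N:2]`. As drawn, from left to right, this step is a Wolff rearrangement. What is the molecule on the left? It is `COC(=O)c1ccc(C[CH2:9][C:7](=O)[CH:1]=[N+:6]=[N-:2])cc1`, a benzene ring with a methyl ester group at one position and, at the opposite position, a chain of two methylene groups that ends at C7. The methylene carbon bonded to C7 is C9, with its two hydrogens. Now you move along to the other end of the ketone. C1 carries a single hydrogen and is bonded to N6, and N6 is bonded to the terminal nitrogen N2. Where are the formal charges? N6 has the plus charge and N2 has the minus charge. What stands on the right? You find two molecules: the ketene `COC(=O)c1ccc(C[CH2:9][CH:1]=[C:7]=O)cc1` and dinitrogen, `[N:6]#[N:2]`. Which bonds are gone? C1-N6 breaks, and that frees N6 and N2 as dinitrogen, drawn with a triple bond between them. C9-C7 breaks as well. Which bond is new? C9-C1 forms, which places the methylene carbon C9 on the former diazo carbon. And between C7 and C1? C7-C1 rises to a double bond, and that is the carbon-carbon bond of the ketene. You will find no formal charge on either molecule of the right side.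

Each reaction energy is the difference between the separate, relaxed molecules of the two sides: what the product side has, less what the reactant side has; the class is one in which one molecule becomes two; energies, geometries and harmonic frequencies alike come from B3LYP-D3(BJ)/def2-SVP, gas phase. This step's reaction energy is -20.7 kcal/mol in electronic energy and -23.6 kcal/mol with zero-point energy: a correction of -2.9 kcal/mol. Every vibration keeps some energy even at absolute zero, its zero-point energy; where one molecule splits, some of its vibrations turn into translation and rotation of the two parts, which takes from the product side's zero-point energy. Whatever the class, over 8,144 computed steps in which one molecule becomes two, the largest with 24 non-hydrogen atoms, the middle one of the corrections is -3.8 kcal/mol; four in five stay between -5.0 kcal/mol and -2.4 kcal/mol; so a step of no known class is estimated by its electronic reaction energy less 3.8 kcal/mol, with 1.4 kcal/mol as the margin. Narrowed to this class (110 counted steps) the median correction is -2.9 kcal/mol and four in five fall between -3.0 kcal/mol and -2.7 kcal/mol; this step lies inside that range. On a further step of the class the estimate of the reaction energy with zero-point energy is its electronic reaction energy less 2.9 kcal/mol, give or take 0.2 kcal/mol, as far as that range reaches from the median; the margins told here describe the correction's spread, not the reaction energy's accuracy. On this step the coarser rule gives -24.5 kcal/mol against -23.6 kcal/mol computed: 0.9 kcal/mol apart, inside the coarser rule's margin of 1.4 kcal/mol. The class's rule on this step: -20.7 kcal/mol less 2.9 kcal/mol gives -23.6 kcal/mol, which is the computed value to the tenth; here the class's rule comes nearer. B3LYP-D3(BJ)/def2-SVP puts this step's electronic reaction energy too high: on the same geometries ωB97M-V/def2-TZVP gives -31.8 kcal/mol.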